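`COC(=O)O[C:3]1=[C:6](C)[CH2:5][S@@:8](=O)[O:7][CH2:1]1>>COC(=O)O[C:3]([C:6](C)=[CH2:5])=[CH2:1].O=[S:8]=[O:7]`

`COC(=O)[C:3]1=[C:6](C)[CH2:5][S@:8](=O)[O:7][CH2:1]1>>COC(=O)[C:3]([C:6](C)=[CH2:5])=[CH2:1].O=[S:8]=[O:7]`

The pair shown is made of two reactions of a single class: each time, from left to right as drawn, a retro-hetero-Diels-Alder loss of sulfur dioxide from a sultine to a diene.

The methoxycarbonyloxy member and the methoxycarbonyl member share one six-membered ring, made up of C1, C3, C6, C5, S8 and O7, with a double bond between C3 and C6. Each left-hand side is this single ring molecule. Each right-hand side is two molecules: an open-chain diene and sulfur dioxide. The bond changes are identical in the two members. C5-S8 breaks and C1-O7 breaks, and these two breaks part S8 and O7 from the carbon chain. C5-C6 rises to a double bond, and C3-C1 rises to a double bond, while C6-C3 drops to a single bond. O7-S8 rises to a double bond in the sulfur dioxide. The diene chain runs C5, C6, C3, C1, with methylene ends at C5 and C1. The one group that is changed stands on C3: the methoxycarbonyloxy member carries it through an oxygen atom, the methoxycarbonyl member through the carbonyl carbon. On the left-hand side, C3 is a ring atom whose bonds change, and it is next to C1, which is bonded to O7. On the right-hand side, the group sits on C3 as an inner carbon of the diene, next to the methylene end C1.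

The same structures, those optimised at B3LYP-D3(BJ)/def2-SVP, are used at both levels; a difference of 1.0 kcal/mol or less is too close to call; above that, the lower reaction energy is the more negative or less positive one; both reaction energies are defined alike: the difference between the separate, relaxed molecules of the two sides, with the left-hand side subtracted; the four reaction energies are electronic energies, computed for the gas phase.

The methoxycarbonyloxy member has a reaction energy of 15.2 kcal/mol at B3LYP-D3(BJ)/def2-SVP, the methoxycarbonyl member one of 16.9 kcal/mol: the methoxycarbonyloxy member is lower in reaction energy by 1.7 kcal/mol.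

The methoxycarbonyloxy member's reaction energy at B3LYP-D3(BJ)/def2-TZVP amounts to 5.5 kcal/mol, the methoxycarbonyl member's to 7.4 kcal/mol; the two differ by 1.9 kcal/mol, with the methoxycarbonyloxy member the lower.

The difference, the methoxycarbonyl member's reaction energy less the methoxycarbonyloxy member's, is what a formal exchange would cost or give: the methoxycarbonyl member's reaction forwards together with the methoxycarbonyloxy member's backwards.

The step from B3LYP-D3(BJ)/def2-SVP to B3LYP-D3(BJ)/def2-TZVP changes the reaction energy of the methoxycarbonyloxy member by -9.7 kcal/mol and that of the methoxycarbonyl member by -9.5 kcal/mol; the difference was +1.7 kcal/mol and becomes +1.9 kcal/mol: a change of 0.2 kcal/mol.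

Within the class (306 counted pairs from 266 reactions), one reaction energy shifts by 10.7 kcal/mol and a pair's difference by 0.3 kcal/mol (median sizes); in eight pairs out of ten the difference changes by 0.9 kcal/mol at most; of 159 pairs with a lower member at B3LYP-D3(BJ)/def2-SVP, that member is still the lower at B3LYP-D3(BJ)/def2-TZVP in 130, the other one in none, and the call is too close in 29; the pairs counted for the class include this pair.

For one more pair from the class, estimate the difference at B3LYP-D3(BJ)/def2-TZVP by the one at B3LYP-D3(BJ)/def2-SVP; eight times out of ten the two lie within 0.9 kcal/mol; of the 159 ranked pairs the ranking survives in 130; single reaction energies are shifted at least twice as much, 10.7 kcal/mol against 0.3 kcal/mol in the median; what is measured is the change of level, not the error of either level.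

For this pair the rule is off by 0.2 kcal/mol, a miss within the 0.9 kcal/mol that covers eight pairs in ten; the ranking is the same both times: the methoxycarbonyloxy member lies lower at B3LYP-D3(BJ)/def2-SVP and at B3LYP-D3(BJ)/def2-TZVP.

How often such an estimate holds was counted on some computed cases of the class; for further cases it may hold less often.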